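Start with what the forecaster could see, and what not. It had the drawn structures, the list of bonds that change, and the question; it had no number from the calculation. You can put yourself in the same seat. Partner A is `C#CC[NH:7]C`, which bears N7 and H7, and partner B is `[N:3]#[N:4]`, which bears N3 and N4. The whole step is `C#CC[NH:7]C.[N:3]#[N:4]>>C#CC[N:7](C)/[N:3]=[N:4]\[H]`. Read it off the drawing: N7-N3 forms, N4-H7 forms, and N7-H7 breaks. The reacting atoms N7, N3, N4 and H7 make a ring of four atoms at the transition state. The methyl group and the propargyl group stay on N7 throughout, and the alkyne end takes no part in the listed changes.

How did the forecaster get from there to a barrier? The forecaster reasoned that the triple bond would be very costly to open. It thought that a double bond plus a new nitrogen-nitrogen single bond would be a poor return for it. The forecaster assumed that the bond to hydrogen given up at N7 and the one made at N4 would about cancel. From this the forecaster concluded that the step should run strongly uphill, and that the barrier should stand above that climb. The forecaster argued that a four-membered arrangement would give poor overlap for the moving hydrogen. In the forecaster's view the two groups on N7 would change the outcome only slightly.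

And the look of the transition state? The forecaster inferred that so uphill a step should have a late, product-like saddle point. It expected H7 to have stretched away from N7 considerably. It expected H7 to be closer to N4 than to N7, yet still further from N4 than in the product.

Now to the computed structure, beginning with the hydrogen, which is the atom that travels. Where does H7 begin? The amine starts out with an N7-H7 distance of 1.02 Å at the reactant end of the path. At the saddle point the optimised geometry has an N7-H7 distance of 1.59 Å at the transition state. On this breaking bond, the forecast of 1.35 Å for N7-H7 came out 0.24 Å too short. Turn next to the other side of the hydrogen. There you find an N4-H7 distance of 1.18 Å, to be set beside an N4-H7 distance of 1.04 Å at the product end of the path. The blind forecast of 1.25 Å for N4-H7 at the transition state came out 0.07 Å too long, which counts as a hit. The remaining contact of the ring shows an N7-N3 distance of 1.96 Å, and the path closes it to an N7-N3 distance of 1.35 Å at the product end of the path.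

Lengths are one measure; how far has each bond come by its bond order? A word on terms: by bond order is meant the Wiberg bond order in the IAO basis, by charge the IAO charge, at B3LYP-D3(BJ)/def2-SVP. For the hydrogen's old bond, N7-H7 stands at 66% of its change in bond order at the transition state. For its new one, N4-H7 stands at 64% of its change in bond order. For the nitrogen-nitrogen contact, N7-N3 stands at 50% of its change in bond order. Over the set, on average the three forming and breaking bonds stand at 60% of their change in bond order. Where does that place the saddle point along the path? The blind forecast that the transition state would be late holds: this is a late transition state.

That leaves the energies, and you need a convention for them: energies are given in electronic energy at ωB97M-V/def2-TZVP//B3LYP-D3(BJ)/def2-SVP in the gas phase, unless something else is named, and a barrier is counted from the complex of the two partners. From end to end the path comes with a 59.1 kcal/mol reaction energy in electronic energy between the minima at the two ends of the path at ωB97M-V/def2-TZVP//B3LYP-D3(BJ)/def2-SVP in the gas phase. How high is the pass between those ends? The calculation finds a barrier in electronic energy above the complex of the two partners at ωB97M-V/def2-TZVP//B3LYP-D3(BJ)/def2-SVP in the gas phase that comes to 97.5 kcal/mol. As to the height, the blind forecast of 68.0 kcal/mol for the barrier in electronic energy above the complex of the two partners at ωB97M-V/def2-TZVP//B3LYP-D3(BJ)/def2-SVP in the gas phase came out 29.5 kcal/mol too low.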